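As drawn, the azide `C[Si](C)(C)[N:2]=[N+:5]=[N-:8]` carries a trimethylsilyl group on N2, and its far end N8 is bare. The alkyne `[CH:6]#[C:3]CC` has an ethyl group on C3 and only a hydrogen on C6. The product `CC[c:3]1[cH:6][n:8][n:5][n:2]1[Si](C)(C)C` is a ring of five atoms in which the silyl group and the ethyl group stand on neighbouring atoms. To get there, N2-C3 forms and N8-C6 forms.

The forecaster reasoned that an ethyl group should do next to nothing to help the triple bond react with an azide. It reasoned that putting the ethyl group beside the silyl-bearing nitrogen should cost something extra at the saddle point. The forecaster thought the silyl group would make the bare end of the azide a somewhat keener nucleophile, which should give part of that cost back. For the reaction energy, the forecaster argued that trading two pi bonds for two sigma bonds would release a great deal of energy, and that the triazole ring formed would add to the gain.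

Before any number, the convention: energies are given in electronic energy at ωB97M-V/def2-TZVP//B3LYP-D3(BJ)/def2-SVP in the gas phase, unless something else is named, and a barrier is counted from the separated molecules. For the climb to the saddle point the calculation gives a barrier of 22.8 kcal/mol in electronic energy above the separated molecules at ωB97M-V/def2-TZVP//B3LYP-D3(BJ)/def2-SVP in the gas phase. On that height, the blind forecast of 26.0 kcal/mol for the barrier in electronic energy above the separated molecules at ωB97M-V/def2-TZVP//B3LYP-D3(BJ)/def2-SVP in the gas phase was 3.2 kcal/mol too high. The product side comes out with a -65.9 kcal/mol reaction energy in electronic energy between the separate, relaxed molecules of the two sides at ωB97M-V/def2-TZVP//B3LYP-D3(BJ)/def2-SVP in the gas phase. The blind forecast of -59.0 kcal/mol for the reaction energy in electronic energy between the separate, relaxed molecules of the two sides at ωB97M-V/def2-TZVP//B3LYP-D3(BJ)/def2-SVP in the gas phase was 6.9 kcal/mol too high.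

The same saddle point can be quoted in other kinds of energy. Zero-point energy is the vibrational energy that a molecule keeps even at absolute zero. With it included, going from electronic energy to electronic energy with zero-point energy at B3LYP-D3(BJ)/def2-SVP in the gas phase moves the barrier, counted from the separated molecules, by 0.8 kcal/mol, which counts as about the same. For the next kind, going from electronic energy to enthalpy at B3LYP-D3(BJ)/def2-SVP in the gas phase moves the barrier, counted from the separated molecules, by 0.3 kcal/mol, which counts as about the same. The free energy is another matter, and here the computed value is a barrier of 35.8 kcal/mol in free energy (harmonic, 1 atm) above the separated molecules at ωB97M-V/def2-TZVP//B3LYP-D3(BJ)/def2-SVP in the gas phase. With the other treatment of the low modes one finds a barrier of 36.5 kcal/mol in free energy (low modes after Grimme, 1 atm) above the separated molecules at ωB97M-V/def2-TZVP//B3LYP-D3(BJ)/def2-SVP in the gas phase. Changing the standard state of the harmonic value leads to a barrier of 33.9 kcal/mol in free energy (harmonic, 1 M) above the separated molecules at ωB97M-V/def2-TZVP//B3LYP-D3(BJ)/def2-SVP in the gas phase.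

What remains is the starting point of the count. The two partners can first form a complex, and from there the optimised structures yield a barrier of 26.6 kcal/mol in electronic energy above the complex of the two partners at ωB97M-V/def2-TZVP//B3LYP-D3(BJ)/def2-SVP in the gas phase. At the level of the geometries, counted from the complex of the two partners the barrier in electronic energy at B3LYP-D3(BJ)/def2-SVP in the gas phase is 5.3 kcal/mol higher than counted from the separated molecules. Keep basis-set superposition in mind: with a double-zeta basis, partners that sit close use each other's basis functions, so the complex and the saddle point both come out a few kcal/mol too low relative to the separated molecules.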